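On seeing `c1cccc(Nc2nc(n[c:8](n2)[Cl:7])Nc2ccc(N3CCOCC3=O)cc2)c1.c1c[c:3](ccc1)[O-:4]>>n1c(Nc2ccccc2)nc(n[c:8]1[O:4][c:3]1ccccc1)Nc1ccc(N2C(COCC2)=O)cc1.[Cl-:7]`, the forecaster thought of the ring nitrogens flanking C8 and reasoned that they should make this carbon electrophilic. It also reasoned that the two amino substituents should weaken this activation by donating electron density into the ring.

As drawn, the step is an attack of an anion on a halogen-bearing aromatic carbon.

What has to be known about the cost of the attack? The forecaster pictured the bare anion held by the amino hydrogens of the substrate. It expected the oxygen to give up part of that stabilisation at the saddle point. The forecaster argued that the soft, delocalised character of phenoxide would add to the cost.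

And what has to be known about the geometry of the transition state? The forecaster reasoned that chloride would be a good leaving group, so the forecaster expected a stretched C8-Cl7 bond. It judged that the forming C8-O4 bond should be long compared with the bond in the product. The forecaster argued that an exothermic step should have a transition state that would not be late. It concluded that oxygen should remain short of full bonding, and that chlorine should have only partly loosened.

What can be set against all this? The neural network potential OrbMol v2 gave energies and coordinates. For everything that comes now, the scale is gas-phase electronic energy, from the complex of the two partners, if nothing else is said.

How high is the climb? The calculation arrives at a barrier of 4.5 kcal/mol. The blind guess of 14.0 kcal/mol for the barrier lies 9.5 kcal/mol over the calculated value. The barrier comes from one initial conformer.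

How do the two sides of the step compare in energy? The answer is a reaction energy that comes to -41.1 kcal/mol between the minima at either end, the products lying together as one complex.

How far has each bond changed at the transition state? Here GFN2-xTB gave charges and Wiberg bond orders. The optimised structure shows a bond order of 0.35 for C8-O4 at the saddle, beside a bond order of 0.93 for C8-Cl7 and a bond order of 1.25 for C3-O4.

Has charge moved between the two partners? The substrate has taken up charge at the transition state, and the phenoxide has given up charge at the transition state.

Now the distances, with the bond that forms taken up here. The computed saddle point shows a C8-O4 separation of 1.95 Å at the saddle point. The forecast of 1.90 Å for C8-O4 is 0.05 Å shorter than the calculated value. The product, for comparison, has C8-O4 of length 1.36 Å at the product end of the path.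

What remains is the bond that breaks, and a stretch can only be judged against its length in the reactant. That reference is a C8-Cl7 distance of 1.73 Å at the path's reactant end. The saddle point has C8-Cl7 of length 1.76 Å in the transition structure. The guess of 1.93 Å for C8-Cl7 is 0.17 Å longer than the calculated value. The potential imitates ωB97M-V in def2-TZVPD. One shift fitted to DFT on steps of this kind lowered the energy of the saddle point by three tenths of a kcal/mol.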